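Start with the groups on the ring, as you see them drawn: `CN(C)C(=O)[C:4]1=[CH:8][CH2:9][C:5](=[O:2])[CH2:7]1>>CN(C)C(=O)[C:4]([CH:8]=[CH2:9])=[CH2:7].[C-:5]#[O+:2]`.

The step drawn here, read from left to right, is a cheletropic loss of carbon monoxide from a cyclic ketone to a diene.

What sits at C5? It carries the carbonyl oxygen O2 and is bonded to two methylene carbons, C7 and C9, in a five-membered ring that C4 and C8 complete. And at the other side of the ring? C4 bears the dimethylamide group and is bonded to C7, and C8, which carries one hydrogen, is joined to C4 by a double bond. Which bonds break? C9-C5 breaks and C7-C5 breaks, and C5 with O2 becomes carbon monoxide, the C5-O2 bond being drawn double in the ketone and triple in that product. What becomes of the remaining carbons? C8-C4 drops to a single bond, C9-C8 rises to a double bond, and C4-C7 rises to a double bond. The diene has methylene ends at C7 and C9, with the dimethylamide group on C4.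

The geometries are those optimised in the gas phase, and a solvent model enters by single-point energies on them; a barrier is counted from the reactant at its lowest located minimum; the level is B3LYP-D3(BJ)/def2-SVP throughout, and the kind of energy is electronic. This step's barrier is 51.7 kcal/mol in the gas phase and 54.1 kcal/mol in a conductor-like polarizable continuum model of acetonitrile; the shift with the change of medium is +2.4 kcal/mol. In the class as counted, 453 steps, the shifts centre on a median of +1.9 kcal/mol, with eight of ten inside +1.0 kcal/mol to +2.4 kcal/mol; this step is one of the counted; it lies at the upper edge of that span. Turning to a further step of this class, the barrier in the gas phase plus 1.9 kcal/mol serves as the estimate of the one in the conductor-like model of acetonitrile, in most cases within 0.9 kcal/mol (so far does the span reach from its median); such a margin leaves the continuum model's own error aside. This step's barrier by the rule is 51.7 kcal/mol plus 1.9 kcal/mol, which is 53.6 kcal/mol, beside 54.1 kcal/mol computed in the conductor-like model of acetonitrile, so that 0.5 kcal/mol lies between the two, inside the margin; the barrier in the gas phase, left as it is, lies 2.4 kcal/mol from the value computed in the conductor-like model of acetonitrile.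

How often such an estimate holds was counted on some computed cases of the class; for further cases it may hold less often.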